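To the forecaster, the first point in the structures was the lactone bridge across the six-membered carbocycle. The step as drawn is `O=[C:5]1[C@@H:9]2[C:1](c3ccccc3)=[CH:6][C@H:3]([O:7]1)[CH:8]=[C:4]2Cl>>O=[C:5]=[O:7].Cl[c:4]1[cH:9][c:1](-c2ccccc2)[cH:6][cH:3][cH:8]1`. As drawn, from left to right, this step is a retro-Diels-Alder loss of carbon dioxide from the bicyclic adduct of a 2-pyrone and an alkyne. The carbocycle runs through C9, C1, C6, C3, C8 and C4 in that order, with a phenyl group on C1 and a chlorine on C4. The bonds C1-C6 and C4-C8 are drawn double in the reactant. The bridge runs from C9 through the carbonyl carbon C5 and the oxygen O7 to C3, so C9 is joined to C1, C4 and C5, and C3 to C6, C8 and O7. Two bonds break, C9-C5 and C3-O7. The bridge leaves as carbon dioxide, and the carbocycle comes out as a benzene ring that keeps the phenyl group and the chlorine.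

The forecaster reasoned that both bridge bonds would stretch in a single transition state, though by unequal amounts. It thought of C3-O7 as a polar carbon-oxygen single bond, intrinsically shorter than the carbon-carbon bond at the other end of the bridge. The forecaster pictured C3 as an allylic center between two alkenes. The forecaster argued that a partly broken carbon-carbon bond would be longer than a partly broken carbon-oxygen bond at similar progress. It therefore expected C9-C5 to be the longer of the two at the transition state, and it guessed a definite length for each.

The forecaster reasoned that the new benzene ring and the release of a very stable gas would make the step strongly downhill. It concluded that the transition state should not be late, and it judged that the new ring bonds would be only partly formed at that point. The forecaster concluded that the transition state would be central.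

The forecaster argued that the gain of the benzene ring would lower the barrier relative to a bridge loss with no such gain. The chlorine and the phenyl group should be spectators with a mildly stabilizing effect on the developing conjugated system. The forecaster inferred a definite barrier from these considerations.

Now the optimised structures. At the start, the bridge shows a C9-C5 distance of 1.55 Å at the reactant end of the path and a C3-O7 distance of 1.47 Å. Along the path, the carbonyl end of the bridge reaches a C9-C5 distance of 1.71 Å at the transition state, and the forecast of 2.25 Å for C9-C5 came out 0.54 Å too long. At the oxygen end comes a C3-O7 distance of 1.94 Å. The forecast of 2.05 Å for C3-O7 came out 0.11 Å too long, which counts as a hit.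

How far have the bonds come in electronic terms? By bond order is meant the Wiberg bond order in the IAO basis, by charge the IAO charge, at B3LYP-D3(BJ)/def2-SVP. The bridge has a C9-C5 bond order of 0.69 at the transition state and a C3-O7 bond order of 0.44. The oxygen of the bridge carries a charge of -0.33 e on O7 at the reactant end of the path and a charge of -0.40 e on O7 at the transition state. Its partner C3 carries a charge of 0.07 e on C3 at the reactant end of the path and a charge of 0.06 e on C3 at the transition state. Within the departing unit, the calculation has an O7-C5 bond order of 1.39. The two bonds drawn double in the reactant stand at a C1-C6 bond order of 1.64 and a C4-C8 bond order of 1.66. Around C9 the ring has a C9-C1 bond order of 1.05 and a C9-C4 bond order of 1.07. Around C3 it has a C6-C3 bond order of 1.18 and a C3-C8 bond order of 1.16.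

Next, the course of the path. The path runs in one stage. C9-C5 has covered 23% of the way to its product bond order at the transition state, and C3-O7 has covered 50% of the way to its product bond order. C3-O7 is further along than C9-C5 at the transition state, and along the path C3-O7 changes before C9-C5. On average the two breaking bonds stand at 36% of their change in bond order at the transition state. The blind forecast that the transition state would be central does not hold: this is an early transition state.

What remains is the energy of the step. Energies are given in electronic energy with zero-point energy at ωB97M-V/def2-TZVP//B3LYP-D3(BJ)/def2-SVP in the gas phase, unless something else is named, and a barrier is counted from the minimum at the reactant end of the path. The step as a whole comes with a reaction energy of -49.8 kcal/mol in electronic energy with zero-point energy between the minima at the two ends of the path at ωB97M-V/def2-TZVP//B3LYP-D3(BJ)/def2-SVP in the gas phase. The climb to the transition state comes out as a barrier of 16.1 kcal/mol in electronic energy with zero-point energy above the minimum at the reactant end of the path at ωB97M-V/def2-TZVP//B3LYP-D3(BJ)/def2-SVP in the gas phase. The blind forecast of 29.0 kcal/mol for the barrier in electronic energy with zero-point energy above the minimum at the reactant end of the path at ωB97M-V/def2-TZVP//B3LYP-D3(BJ)/def2-SVP in the gas phase came out 12.9 kcal/mol too high.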